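The bonds to make and break stand in the labelled reaction `CCOC(=O)C1(C)CC[C:1](=[O+:4][O-:2])[CH2:3]C1>>CCOC(=O)[C@]1(C)CC[C:1]([O:4][OH:2])=[CH:3]C1`: H3-O2 forms and H3-C3 breaks. As drawn, from left to right, this step is a 1,4-shift of a hydrogen from the syn alkyl group of a carbonyl oxide to its end oxygen. The reactant is a cyclohexane ring with a carbonyl oxide at C1. C1 is double-bonded to O4, which carries the formal positive charge, and O4 is singly bonded to O2, the end oxygen, which carries the formal negative charge. C3 is a ring methylene joined directly to C1, and H3 is one of its two hydrogens. Three bonds round the ring from C1, in either direction, stands a quaternary carbon bearing a methyl group and an ethyl ester group. The two ring paths from C1 to that carbon are alike as drawn, each with two methylene groups. The product is a neutral cyclohexene: C3-C1 rises to a double bond, C1-O4 drops to a single bond, and C1 now bears a hydroperoxide group, attached through O4 and with the former H3 on O2. C3 now bears one hydrogen, and the ester-bearing carbon is drawn as a stereocentre. In this class one molecule passes through the saddle point; level, geometries and harmonic frequencies: B3LYP-D3(BJ)/def2-SVP, gas phase; both barriers count from the reactant at its lowest located minimum. At absolute zero the vibrations still hold energy, the zero-point energy; its change up to the saddle point corrects the electronic barrier. On this step a correction of -2.7 kcal/mol links the electronic barrier, 16.8 kcal/mol, to the barrier with zero-point energy, 14.1 kcal/mol. With 63 of the class's steps counted the median correction is -2.7 kcal/mol; four in five range from -3.1 kcal/mol to -2.4 kcal/mol; the step told here lies inside that range. For a further step of the class: its electronic barrier less 2.7 kcal/mol, margin 0.4 kcal/mol: enough in at least four of five counted steps. Here: 16.8 kcal/mol less 2.7 kcal/mol leaves 14.1 kcal/mol, against 14.1 kcal/mol computed: 0.0 kcal/mol apart, inside the margin.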